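Let's begin with the bonds, class, and here is the step that holds them: `O=[N+]([O-])[C:3]1=[CH:6][CH2:2][C:1]1=O>>O=[N+]([O-])[C:3](=[C:1]=O)[CH:6]=[CH2:2]`. Read the labels with me. One bond has to break, and that is C1-C2. Three others keep their atoms and change order: C1-C3 rises to a double bond, C6-C2 rises to a double bond, and C3-C6 drops to a single bond. Do you see a bond forming between two atoms that were apart? There is none here: every bond that gains order joins atoms already bonded on the left.

Now walk round the reactant. It holds a four-membered ring. In that ring, C1 carries the doubly bonded oxygen, C2 is a methylene carbon, C6 carries one hydrogen, and C3 carries the nitro group. Follow the connections: C1 to C2, C2 to C6, C6 to C3, and C3 back to C1. C1 and C2 are neighbours in the ring, so losing their bond leaves an open chain. What do you find on the right? C2 is a methylene end, doubly bonded to C6. C6 is singly bonded to C3, C3 is doubly bonded to C1, and C1 is doubly bonded to its oxygen. The nitro group stays on C3 on both sides.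

The step drawn here, read from left to right, is an electrocyclic ring opening of a cyclobutenone to a vinylketene.

Here is what the drawing leaves open. Where on the path does the transition state lie? How high is the barrier? How does C1-C2 stand on either side of the transition state? And what separates the two ends of the path in energy?

To answer these you need two conventions. Unless something else is named, an energy here is an electronic energy at B3LYP-D3(BJ)/def2-SVP in the gas phase, and a barrier is counted from the minimum at the reactant end of the path. By bond order is meant the Wiberg bond order in the IAO basis, by charge the IAO charge.

Keep your eye on C1 and C2, and stop with me on the climb. At 27% of the stretch of the path in which the bonds change the electronic energy at B3LYP-D3(BJ)/def2-SVP in the gas phase is 15.8 kcal/mol above the minimum at the reactant end of the path, with C1-C2 at 1.88 Å (bond order 0.71).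

Go on to the top of the profile. Where is it? The transition state lies at 50% of the stretch of the path in which the bonds change, and judged by how far the bond changes have come, the transition state is central. How high is that saddle point? The step faces a 22.0 kcal/mol barrier in electronic energy above the minimum at the reactant end of the path at B3LYP-D3(BJ)/def2-SVP in the gas phase. Beside it stands a 25.4 kcal/mol barrier in electronic energy above the minimum at the reactant end of the path at ωB97M-V/def2-TZVP//B3LYP-D3(BJ)/def2-SVP in the gas phase.

What about the breaking bond? C1-C2 reaches half of its change at 49% of the stretch of the path in which the bonds change. And how many stages are there? The path has a single stage.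

Now walk on along the path and look at the same two atoms, C1 and C2, on the other side of the saddle point. At 73% of the stretch of the path in which the bonds change the electronic energy at B3LYP-D3(BJ)/def2-SVP in the gas phase is 16.0 kcal/mol above the minimum at the reactant end of the path, with C1-C2 at 2.25 Å (bond order 0.22). At 73% of that stretch the path is not yet at its end: the energy there lies 24.9 kcal/mol above the minimum at the product end of the path. The step as drawn has a -8.9 kcal/mol reaction energy in electronic energy between the minima at the two ends of the path at B3LYP-D3(BJ)/def2-SVP in the gas phase.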